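`FC(F)(F)c1cccc([C:6]2=[CH:2][CH2:1]O[CH2:5]2)c1`

Oxygen sits on both C1 and C5, and a benzene ring sits on C6, the carbon next to C5, in the reaction `FC(F)(F)c1cccc([C:6]2=[CH:2][CH2:1]O[CH2:5]2)c1>>FC(F)(F)c1cccc(-[c:6]2[cH:2][cH:1]o[cH:5]2)c1.[H][H]`. As drawn, from left to right, this step is a loss of dihydrogen from a five-membered ring (a 1,4-elimination across the ring).

The reactant holds a ring of five atoms: going round from the oxygen, these are C1, C2, C6 and C5, and C5 closes back onto the oxygen. C1 and C5 are both methylene carbons. Each is joined to the oxygen and each bears two hydrogens, and one hydrogen from each carbon leaves: H1 from C1 and H5 from C5. C2 bears one hydrogen and is joined to C6 by the one double bond of the ring. C6 bears no hydrogen; its third partner is the benzene ring, which carries a trifluoromethyl group meta to the point where C6 is attached. That benzene ring and its trifluoromethyl group take no part in the list of changing bonds, and the oxygen keeps its two ring bonds, to C1 and C5.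

Three bonds to or between hydrogens change. H1-C1 breaks, C5-H5 breaks, and the new bond H1-H5 forms. H5 and H1 start on two different carbons, linked through the oxygen. In the carbon frame, C1-C2 rises to a double bond, C6-C5 rises to a double bond, and C2-C6 drops to a single bond. What is new on the right is a furan ring, with C1 and C5 each left with one hydrogen, and a free molecule of dihydrogen.

Counted from the reactant at its lowest located minimum: electronic energies, gas phase, geometries from B3LYP-D3(BJ)/def2-SVP throughout. This step's barrier reads 51.4 kcal/mol at B3LYP-D3(BJ)/def2-SVP and 54.1 kcal/mol at ωB97M-V/def2-TZVP, a move by +2.7 kcal/mol. Its class, 149 steps computed alike, has a median of +2.8 kcal/mol for that change, with eight of ten from +2.2 kcal/mol to +3.6 kcal/mol: this step lies inside that span. What to allow for on a next step of this class computed alike: 0.8 kcal/mol around the barrier at B3LYP-D3(BJ)/def2-SVP with the class's median added, as in eight of ten or more of these steps. Tried on this step: 54.2 kcal/mol expected, 54.1 kcal/mol found at ωB97M-V/def2-TZVP: off by 0.1 kcal/mol, inside the allowance.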